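How far does the barrier of the step `[CH2:5]=[CH2:4].CC(C)=[CH:6][NH2:7]>>[CH3:4][CH3:5].CC(C)=[C:6]=[NH:7]` differ between two levels of theory on one set of geometries, and what carries over to a next step of its class? The bonds to be made are C4-H6 and C5-H7; the bonds to be broken are C6-H6 and N7-H7. The steps of one class all share one pattern of changing bonds between the same elements; in this step two carbon-hydrogen bonds form, a carbon-hydrogen bond breaks, a hydrogen-nitrogen bond breaks, a carbon-nitrogen single bond becomes a double bond and a carbon-carbon double bond becomes a single bond; the members are steps that start from two molecules, taken from a public data set and computed anew. The sorting looks at the changing bonds and at which of them share an atom, at nothing beyond in the molecules; the members hold up to 10 non-hydrogen atoms. One reactant is ethene, `[CH2:5]=[CH2:4]`, whose carbons C4 and C5 each carry two hydrogens and nothing else. The other is an enamine, `CC(C)=[CH:6][NH2:7]`: C6 bears H6 and N7 and is doubly bonded to a carbon that carries two methyl groups, and N7 bears H7 and one further hydrogen. At the saddle point the reacting atoms form a ring of six atoms, running C4, H6, C6, N7, H7, C5. The products are ethane, `[CH3:4][CH3:5]`, in which C4-C5 is a single bond and C4 and C5 each bear three hydrogens, and a ketenimine, `CC(C)=[C:6]=[NH:7]`, in which C6 bears no hydrogen and stands between two double bonds, one of them to N7, while N7 now bears one hydrogen. The geometries come from B3LYP-D3(BJ)/def2-SVP; the barriers, electronic energies in the gas phase, count from the separated molecules. 50.7 kcal/mol at M06-2X/def2-TZVP, 51.6 kcal/mol at ωB97M-V/def2-TZVP: this step's barrier moves by +0.9 kcal/mol between the two. The 62 steps of its class computed alike show +0.6 kcal/mol in the median for that change, eight of ten between -0.1 kcal/mol and +1.1 kcal/mol: this step lies inside that span. A median move of +0.6 kcal/mol is less than the scatter around it: the allowance counts for more than the median; what carries over to a next step computed alike is the barrier at M06-2X/def2-TZVP plus the class's median, with an allowance of 0.7 kcal/mol, as an estimate of the barrier at ωB97M-V/def2-TZVP: of the steps counted, eight of ten or more bear that out. This step's own barriers, 50.7 kcal/mol at M06-2X/def2-TZVP and 51.6 kcal/mol at ωB97M-V/def2-TZVP, differ by 0.9 kcal/mol; with the median added the sum reads 51.3 kcal/mol and misses by 0.3 kcal/mol: within the allowance. This step is one of the 62 steps counted.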